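Every bond in these molecules stays in place across the step, each atom keeps its partners, and the drawing of the start serves equally for the end. The molecules are compound P, `c1ccnc[c:7]1[NH:5][C:1]([C@H](C(C)C)[NH:3]C(=O)c1cc2c(OCCO2)cc1)=[O:2]`, and compound Q, `c1([O:11][C@H:13](C)[C:8]([NH:10][c:9]2occ(n2)-c2ccc(Br)cc2)=[O:14])ccc(cc1)-c1cn(C)cn1`. In each the step is a rotation about the bond from carbon to nitrogen in an N-aryl amide. A complete answer names the atoms on each side of the axis before it quotes any energy. At the moving part the drawings share a pattern: a carbonyl carbon is bonded to an amide nitrogen, that nitrogen bears a hydrogen and an aromatic ring, and the remaining bond of the carbonyl carbon leads to a stereogenic carbon. Behind both geometries and energies stands OrbMol v2, which is a neural network potential. What differs there is the ring on the nitrogen and the neighbour beyond the carbonyl carbon. In compound P, N5 holds C7, a pyridine carbon with ring carbons on both sides, whereas in compound Q, N10 holds C9, an oxazole carbon bonded to both the ring oxygen and the ring nitrogen. The carbon beside C1 bears an isopropyl group and N3, a further amide nitrogen with its hydrogen H3. C13, beside C8, bears a methyl group and the ether oxygen O11, which leads on to a benzene ring.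

Compound P comes first, and the account follows the amide oxygen O2, then the axis, then the neighbouring nitrogens. The side of O2 of compound P is held by C7 at the start and by H5 at the end. C1-N5 of compound P is 1.36 Å at the start, 1.46 Å in the transition structure and 1.38 Å at the end. N5-C7 of compound P turns as well on the way. The distance H3···N5 of compound P moves from 3.2 Å through 2.2 Å at the saddle point to 3.0 Å. At the transition state H5···N3 of compound P comes to 3.4 Å; it is 2.2 Å at the start and 3.8 Å at the end. Numbers mean gas-phase electronic energy, counted from the first minimum. The whole rotation requires a climb of 17.5 kcal/mol to the saddle point for compound P. One starting conformer of each molecule was followed. Counted from the start, the final form of compound P is 2.5 kcal/mol higher. The potential imitates ωB97M-V/def2-TZVPD.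

Compound Q is read in the same order, with the amide oxygen O14 first and the ether oxygen O11 as the neighbour to watch. C9 and H10 of compound Q trade places: C9 is on the side of O14 at the start, H10 at the end. C8-N10 of compound Q goes from 1.38 Å at the start to 1.45 Å at the transition state and to 1.38 Å at the end. The distance H10···O11 of compound Q goes from 2.0 Å at the start to 2.6 Å at the saddle point and to 3.7 Å at the end. The group joined through C13-C8 of compound Q turns as well. A turn about N10-C9 of compound Q comes with the motion. The energy profile of this rotation contains a 12.4 kcal/mol barrier for compound Q. The end of compound Q lies 2.0 kcal/mol above the start. Each molecule has a single computed transition state here, and others may exist. The two climbs can now be set side by side. Compound Q passes over a barrier 5.1 kcal/mol lower than that of compound P. Compound P also carries a benzodioxane ring system on its further amide, and compound Q carries a bromophenyl group on the oxazole ring and a methylimidazole ring on its benzene ring. These molecules differ in more than the groups beside the axis.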